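A forecaster approaching this case had the drawn structures, the list of bonds that change, the level and the medium in front of it. What it could not see was any energy, length or charge from the calculation. The step as drawn is `CC(C)/[CH:3]=[S+:4]/[O-:8].Fc1c(F)c(F)c([CH:6]=[CH2:1])c(F)c1F>>CC(C)[C@H:3]1[S:4][O:8][C@@H:6](c2c(F)c(F)c(F)c(F)c2F)[CH2:1]1`. As drawn, from left to right, this step is a 1,3-dipolar cycloaddition of a sulfine (a thiocarbonyl oxide) to an alkene. Partner A is `CC(C)/[CH:3]=[S+:4]/[O-:8]`, which bears C3, S4 and O8, and partner B is `[CH2:1]=[CH:6]c1c(F)c(F)c(F)c(F)c1F`, which bears C1 and C6.

Read off the drawing, C3 bears the isopropyl group and is joined to S4, and S4 carries O8. C1 is the methylene end of the vinyl group, and C6 is its inner carbon, which bears the pentafluorophenyl ring. Two bonds form, C3-C1 and O8-C6, and the product contains a ring of five atoms, running C3, S4, O8, C6, C1. C1-C6 drops to a single bond, and so does C3-S4. The isopropyl group and the pentafluorophenyl ring end up on two ring carbons with the methylene carbon C1 between them.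

From these structures the forecaster reasoned that the pentafluorophenyl group would draw the unoccupied orbital of the alkene down toward the occupied orbital of the sulfine. It expected this closeness to ease the barrier. The forecaster expected the isopropyl group on C3 and the aryl ring on C6 to add some cost at the two bond-forming atoms. It concluded that these two influences would set the height of the barrier between them. The forecaster reasoned that the two new bonds would join atoms of very different character. C3-C1 should be the shorter contact, while O8-C6 should trail at a greater distance. Both contacts would still be long at that point. The forecaster inferred that an energy-releasing ring closure of a reactive dipole would pass through an early transition state.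

The calculation locates a saddle point with a single imaginary frequency of 367i cm-1, and the path has a single stage. The contact between the two carbons is the natural place to begin. The optimised structure has a C3-C1 distance of 2.08 Å at the transition state; the forecast of 2.20 Å for C3-C1 came out 0.12 Å too long, which counts as a hit. The oxygen end comes next. Here the geometry shows an O8-C6 distance of 2.37 Å; the forecast of 2.50 Å for O8-C6 came out 0.13 Å too long, which counts as a hit. The finished ring has a C3-C1 distance of 1.54 Å at the product end of the path and an O8-C6 distance of 1.44 Å.

The next question concerns the bonding itself, and the charges are IAO charges and the bond orders are of Wiberg's kind, in the IAO basis, at B3LYP-D3(BJ)/def2-SVP. The two new bonds stand at a C3-C1 bond order of 0.47 at the transition state and an O8-C6 bond order of 0.23. Within the drawn framework, the saddle point shows a C1-C6 bond order of 1.45, a C3-S4 bond order of 1.26 and an S4-O8 bond order of 1.17. Expressed as progress, C3-C1 stands at 47% of its change in bond order, and O8-C6 stands at 24% of its change in bond order. On average the two forming bonds stand at 35% of their change in bond order. The blind forecast that the transition state would be early holds: the transition state is early.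

As for the sequence, along the path O8-C6 lags behind C3-C1. In the motion across the saddle point, C3-C1 makes up 74% of the stretching of the two forming bonds in the imaginary mode, and O8-C6 makes up 26% of the stretching of the two forming bonds in the imaginary mode. On the side of partner A, the path has C3 with a charge of -0.37 e at the reactant end of the path and C3 with a charge of -0.26 e at the transition state. Its oxygen shows O8 with a charge of -0.80 e at the reactant end of the path and O8 with a charge of -0.73 e at the transition state. On the side of partner B, the aryl-bearing carbon has C6 with a charge of -0.13 e at the reactant end of the path and C6 with a charge of -0.08 e at the transition state.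

The energies remain, and the level is ωB97M-V/def2-TZVP//B3LYP-D3(BJ)/def2-SVP in the gas phase and the energies are given in electronic energy, unless something else is named; a barrier is counted from the complex of the two partners. The frontier orbitals of partner A are the HOMO of partner A at -6.7 eV at B3LYP-D3(BJ)/def2-SVP and the LUMO of partner A at -1.9 eV at B3LYP-D3(BJ)/def2-SVP. Those of partner B are the HOMO of partner B at -6.9 eV at B3LYP-D3(BJ)/def2-SVP and the LUMO of partner B at -1.8 eV at B3LYP-D3(BJ)/def2-SVP. The gap from the HOMO of partner A to the LUMO of partner B at B3LYP-D3(BJ)/def2-SVP, 4.8 eV, and the gap from the HOMO of partner B to the LUMO of partner A at B3LYP-D3(BJ)/def2-SVP, 5.0 eV, are about the same. Bringing the partners into shape has its price, and for partner A the calculation assigns 15.7 kcal/mol of electronic energy to distort partner A into its transition-state shape at B3LYP-D3(BJ)/def2-SVP in the gas phase. Partner B requires 7.5 kcal/mol of electronic energy to distort partner B into its transition-state shape at B3LYP-D3(BJ)/def2-SVP in the gas phase. Against these stands an electronic interaction energy of -19.4 kcal/mol between the two distorted partners at the transition state at B3LYP-D3(BJ)/def2-SVP in the gas phase. The 15.7 kcal/mol of electronic energy to distort partner A, the 7.5 kcal/mol of electronic energy to distort partner B and the electronic interaction energy of -19.4 kcal/mol between them add up to the barrier of 3.8 kcal/mol in electronic energy above the separated molecules at B3LYP-D3(BJ)/def2-SVP in the gas phase. Across the whole step, the computed profile has a reaction energy in electronic energy between the minima at the two ends of the path at ωB97M-V/def2-TZVP//B3LYP-D3(BJ)/def2-SVP in the gas phase that comes to -24.9 kcal/mol. The climb itself comes out as a 22.7 kcal/mol barrier in electronic energy above the complex of the two partners at ωB97M-V/def2-TZVP//B3LYP-D3(BJ)/def2-SVP in the gas phase; the blind forecast of 14.0 kcal/mol for the barrier in electronic energy above the complex of the two partners at ωB97M-V/def2-TZVP//B3LYP-D3(BJ)/def2-SVP in the gas phase came out 8.7 kcal/mol too low.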